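`COc1cccc([C@H:4]([CH:3]=[CH2:5])[O:2][C:8](C(Cl)(Cl)Cl)=[NH:7])c1`

On the left, C4 bears a methoxy-substituted aryl ring, the oxygen O2 and the vinyl carbon C3, which ends in the methylene carbon C5. O2 is bonded to C8, which also bears the trichloromethyl group and the imine nitrogen N7. The step as drawn is `COc1cccc([C@H:4]([CH:3]=[CH2:5])[O:2][C:8](C(Cl)(Cl)Cl)=[NH:7])c1>>COc1cccc(/[CH:4]=[CH:3]\[CH2:5][NH:7][C:8](C(Cl)(Cl)Cl)=[O:2])c1`.

As drawn, from left to right, this step is a [3,3]-sigmatropic rearrangement of an allylic imidate to an amide (the Overman type).

Which bonds change? N7-C5 forms and O2-C4 breaks. C8-O2 rises to a double bond and C4-C3 rises to a double bond, while N7-C8 drops to a single bond and C3-C5 drops to a single bond. The reacting atoms form a ring of six atoms at the saddle point, in a chair.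

What would the structures lead one to expect for the climb? The forecaster reasoned that the aryl ring on C4 would stabilise any charge or radical character there. It reasoned, mistakenly, that the trichloromethyl group would make N7 a good acceptor for the forming bond, whereas the imidate nitrogen is the nucleophilic partner in that bond. The chair path to this product was expected to cost some energy through the pseudoaxial place of the aryl group. The forecaster concluded that the barrier would lie somewhat below that of an unactivated imidate rearrangement.

And the energy of the whole step? The forecaster argued that the change from imidate to amide would be strongly downhill. It expected the conjugation of the new alkene with the aryl ring to add to that drive. It also expected the geometry of the new double bond, with the aryl group and the amide-bearing carbon on one side, to temper the reaction energy slightly.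

How high is the saddle point? What follows is electronic energy at ωB97M-V/def2-TZVP on geometries from B3LYP-D3(BJ)/def2-SVP in the gas phase wherever nothing else is named, with each barrier counted from the reactant at its lowest located minimum. The calculation gives a barrier of 36.4 kcal/mol in electronic energy above the reactant at its lowest located minimum at ωB97M-V/def2-TZVP//B3LYP-D3(BJ)/def2-SVP in the gas phase. The blind forecast of 26.0 kcal/mol for the barrier in electronic energy above the reactant at its lowest located minimum at ωB97M-V/def2-TZVP//B3LYP-D3(BJ)/def2-SVP in the gas phase was 10.4 kcal/mol too low.

From where is the climb counted? The minimum at the reactant end of the path is a starting point of its own, and counting from there yields a barrier of 35.7 kcal/mol in electronic energy above the minimum at the reactant end of the path at ωB97M-V/def2-TZVP//B3LYP-D3(BJ)/def2-SVP in the gas phase.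

What do other levels make of the same geometries? The barrier in electronic energy above the reactant at its lowest located minimum in the gas phase, always with the saddle point and the minima on both sides as optimised at B3LYP-D3(BJ)/def2-SVP, comes to 29.3 kcal/mol at B3LYP-D3(BJ)/def2-SVP, 27.9 kcal/mol at B3LYP-D3(BJ)/def2-TZVP, 37.3 kcal/mol at ωB97X-D/def2-SVP and 36.4 kcal/mol at ωB97M-V/def2-TZVP. Set against the geometry's own level, going from B3LYP-D3(BJ)/def2-SVP to B3LYP-D3(BJ)/def2-TZVP//B3LYP-D3(BJ)/def2-SVP, in electronic energy in the gas phase, lowers the barrier, counted from the reactant at its lowest located minimum, by 1.4 kcal/mol. Going from B3LYP-D3(BJ)/def2-SVP to ωB97X-D/def2-SVP//B3LYP-D3(BJ)/def2-SVP, in electronic energy in the gas phase, raises the barrier, counted from the reactant at its lowest located minimum, by 8.0 kcal/mol.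

What does a continuum medium do to the climb? Going from the gas phase to a conductor-like polarizable continuum model of toluene at B3LYP-D3(BJ)/def2-SVP, in electronic energy, lowers the barrier, counted from the reactant at its lowest located minimum, by 1.2 kcal/mol, and going from the gas phase to the SMD (solvation model based on density) continuum model of toluene at B3LYP-D3(BJ)/def2-SVP, in electronic energy, lowers the barrier, counted from the reactant at its lowest located minimum, by 1.4 kcal/mol. Going from the gas phase to a conductor-like polarizable continuum model of acetonitrile at B3LYP-D3(BJ)/def2-SVP, in electronic energy, lowers the barrier, counted from the reactant at its lowest located minimum, by 2.3 kcal/mol, and going from the gas phase to the SMD (solvation model based on density) continuum model of acetonitrile at B3LYP-D3(BJ)/def2-SVP, in electronic energy, lowers the barrier, counted from the reactant at its lowest located minimum, by 2.5 kcal/mol.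

Where does the step lead? The path closes with a reaction energy in electronic energy between the minima at the two ends of the path at ωB97M-V/def2-TZVP//B3LYP-D3(BJ)/def2-SVP in the gas phase that comes to -17.2 kcal/mol. The geometry's own level has a reaction energy in electronic energy between the minima at the two ends of the path at B3LYP-D3(BJ)/def2-SVP in the gas phase that comes to -22.3 kcal/mol. The two sides also give a reaction energy in electronic energy between the separate, relaxed molecules of the two sides at ωB97M-V/def2-TZVP//B3LYP-D3(BJ)/def2-SVP in the gas phase that comes to -18.4 kcal/mol. The blind forecast of -17.0 kcal/mol for the reaction energy in electronic energy between the separate, relaxed molecules of the two sides at ωB97M-V/def2-TZVP//B3LYP-D3(BJ)/def2-SVP in the gas phase was 1.4 kcal/mol too high, which counts as a hit.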